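In `C[C@H:4]1[CH:5]=[C:9](C(F)(F)F)[CH2:6][S:2]1(=O)=O>>C/[CH:4]=[CH:5]\[C:9](C(F)(F)F)=[CH2:6].O=[S:2]=O`, the sulfur S2 carries two doubly bonded oxygens and stands in a five-membered ring between two carbons. One of them, C4, bears a methyl group and one hydrogen and is the stereocentre of the ring; the other, C6, is a methylene carbon. The remaining two ring atoms, C5 and C9, are joined by the double bond of the ring, with C5 next to C4 and C9 next to C6. C5 holds one hydrogen and C9 holds the trifluoromethyl group, so that group stands one bond from C6 and two bonds from C4. On the right of the arrow the ring is gone. S2 has left with both its oxygens as sulfur dioxide, `O=[S:2]=O`, and the four former ring carbons remain as the diene `[CH2:6]=[C:9](/[CH:5]=[CH:4]\C)C(F)(F)F`, with a methylene end at C6 and a methyl-bearing end at C4. Two bonds break, C4-S2 and C6-S2, and none forms. The other three changes lie among the carbons: C4-C5 rises to a double bond, C9-C6 rises to a double bond, and C5-C9 drops to a single bond. The trifluoromethyl group stays on C9, now an inner carbon of the diene. C4 is no longer a stereocentre but an alkene carbon, drawn with its methyl group on the same side of the new double bond as C9. S2 ends with a lone pair that the ring sulfur does not have.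

Each number in a solvent rests on single points at the gas-phase geometries, in electronic energy at B3LYP-D3(BJ)/def2-SVP, and is set against the gas phase; the barrier is counted from the minimum at the reactant end of the path; up to 0.5 kcal/mol counts as about the same. For this loss of sulfur dioxide from the ring, the calculation gives a barrier of 23.8 kcal/mol in the gas phase. In the conductor-like model acetonitrile raises the barrier by 1.5 kcal/mol and toluene raises it by 0.9 kcal/mol. In SMD acetonitrile raises the barrier by 1.4 kcal/mol and toluene raises it by 0.7 kcal/mol. The conductor-like model and SMD lie within 0.5 kcal/mol of each other in the barrier, for each solvent. Charges are IAO charges. The labelled atoms are the sulfur S2 and the four ring carbons C4, C5, C9 and C6, and the bonds that change at them are C4-S2, C6-S2, C4-C5, C9-C6 and C5-C9. Signs aside, the labelled atoms bear 0.66 e less charge at the transition state than at the reactant end of the path. In every 100 steps computed alike whose labelled atoms bear over 0.10 e less charge, signs aside, at the transition state, acetonitrile in the conductor-like model lowers the barrier in 31, raises it in 34 and leaves it about the same in 35: this step belongs to the 34 with the higher barrier; in SMD acetonitrile raises this step's barrier. B3LYP-D3(BJ)/def2-SVP puts this step's gas-phase barrier too low: on the same geometries ωB97M-V/def2-TZVP gives 38.5 kcal/mol.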